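`O=[C:5]1[C@@H:7]2[CH:6]=[CH:8][C@:3](C(F)(F)F)([O:2]1)[CH:9]=[C:11]2C(F)(F)F>>O=[C:5]=[O:2].FC(F)(F)[c:3]1[cH:8][cH:6][cH:7][c:11](C(F)(F)F)[cH:9]1`

`CO[C@:3]12[CH:8]=[CH:6][C@H:7]([C:5](=O)[O:2]1)[C:11](C(F)(F)F)=[CH:9]2>>CO[c:3]1[cH:8][cH:6][cH:7][c:11](C(F)(F)F)[cH:9]1.O=[C:5]=[O:2]`

As drawn, from left to right, either reaction is a retro-Diels-Alder loss of carbon dioxide from the bicyclic adduct of a 2-pyrone and an alkyne.

In both the trifluoromethyl member and the methoxy member, the reactant has the same bicyclic core: two bridgehead carbons, C3 and C7, are joined by three two-atom bridges. One bridge is the lactone unit O2-C5, with the carbonyl carbon C5 bonded to C7 and O2 bonded to C3. The second bridge is the double bond between C6 and C8, with C6 on C7 and C8 on C3. The third is the double bond between C9 and C11, with C11 on C7 and C9 on C3. C11 carries a trifluoromethyl group in both reactants. As drawn, two bonds break, C7-C5 and C3-O2, and no bond forms. O2-C5 rises to a double bond, and C5 departs with O2 and the carbonyl oxygen as carbon dioxide. The six carbons C3, C8, C6, C7, C11 and C9 stay joined in one ring, which is a benzene ring in the product. The one group that differs stands on C3: a trifluoromethyl group in the trifluoromethyl member, and a methoxy group, attached through its oxygen, in the methoxy member. The varied group therefore sits directly on a reacting atom, the bridgehead at which C3-O2 breaks. The trifluoromethyl member yields a benzene bearing trifluoromethyl groups on C3 and C11. The methoxy member yields a benzene bearing a methoxy group on C3 and a trifluoromethyl group on C11. In each product, C9 lies between these two substituted carbons.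

Gaps of 1.0 kcal/mol or less are left uncalled; the barriers are given at B3LYP-D3(BJ)/def2-SVP, in the gas phase, all of them; the zero of both barriers is the reactant at its lowest located minimum; both kinds of energy are computed on one set of geometries, optimised at B3LYP-D3(BJ)/def2-SVP, with the harmonic frequencies from there; for the free energies every molecule counts as an ideal gas at 1 atm and 298.15 K.

In electronic energy one finds a barrier of 16.3 kcal/mol for the trifluoromethyl member and of 7.2 kcal/mol for the methoxy member: the two lie 9.1 kcal/mol apart, and the methoxy member has the lower barrier.

The trifluoromethyl member comes to a barrier of 14.3 kcal/mol in free energy, the methoxy member to one of 6.3 kcal/mol: the two lie 8.0 kcal/mol apart, and the methoxy member has the lower barrier.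

Going from electronic energy to free energy, the barrier of the trifluoromethyl member moves by -2.0 kcal/mol, that of the methoxy member by -0.9 kcal/mol; the gap, the methoxy member's barrier less the trifluoromethyl member's, goes from -9.1 kcal/mol to -8.0 kcal/mol: a move of 1.1 kcal/mol.

Among 329 counted pairs that 247 reactions of the class form, barriers move by 1.9 kcal/mol in the median, gaps by 0.2 kcal/mol, each taken without its sign; in eight of ten pairs the gap moves by 0.4 kcal/mol at most; taken over the 129 pairs whose gap is called in electronic energy: the same order in free energy in 103, the other order in none, too close to call in 26; this pair is one of those counted.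

For a further pair of this class, the estimate of the gap in free energy is the gap in electronic energy, to within 0.4 kcal/mol in eight cases of ten; a barrier by itself moves by 1.9 kcal/mol in the median, at least twice as far as a gap (0.2 kcal/mol); how true the harmonic treatment is lies outside these numbers.

The gap of this pair moves by 1.1 kcal/mol, which lies beyond the 0.4 kcal/mol that covers eight cases of ten; the pair's order holds: the methoxy member has the lower barrier in electronic energy and in free energy.

How often such an estimate holds was counted on some computed cases of the class; for further cases it may hold less often.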